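A: How high is the barrier for this step?

B: Start from the drawing. `c1ccc([C@]([OH:8])(C2CCC2)[C:3](CN2CCNCC2)=[O:2])cc1.[RuH:6]<-1<-2<-3<-4<-5<-6(<-[cH]7[cH]5[cH]1[cH]2[cH]4[cH]73)[N:1](CC[NH2:7]6)S(C)(=O)=O>>c1ccc([C@]([OH:8])(C2CCC2)[C@H:3](CN2CCNCC2)[OH:2])cc1.[Ru:6]1<-2<-3<-4<-5<-6([NH:7]CC[N:1]1S(=O)(C)=O)<-[cH]1[cH]2[cH]3[cH]4[cH]6[cH]51`. OrbMol v2 (a neural network potential) yielded both geometries and energies.

A: I see a ketone and a ruthenium complex. What sits on the metal?

B: The ligands on Ru6 at the start include benzene and a mesylated ethylenediamine. An ethylene bridge joins N1 to N7, and both nitrogens are bonded to Ru6. Ru6 also carries the hydride H6, and N7 carries the proton H7.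

A: And the organic partner?

B: Its carbonyl group is C3 and O2. On one side, C3 bears a methylene group that leads to a saturated ring with two nitrogens. On the other, C3 is bonded to a carbon with a phenyl group, a cyclobutyl group and a hydroxyl group, whose hydrogen is H8.

A: Which atoms move?

B: The step is a transfer of two hydrogens, one from ruthenium and one from nitrogen, to a carbonyl group. As the drawing has it, C3-H6 and O2-H7 form while Ru6-H6 and N7-H7 break. In the product, the ketone has become a secondary alcohol, and Ru6 has lost its hydride.

A: The drawing leaves questions open. Do the two molecules part? Does H8 keep its contact with N1? Do both hydrogens travel in one stretch?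

B: At the start and at the end the two drawn molecules lie together as one complex. No bond lengths are given for the start and the end, as too few were checked. At the start the distance H8···N1 is 1.9 Å, at the transition state 1.9 Å, at the end 2.0 Å.

A: What is the shape at the transition state?

B: Ru6-H6 is 1.87 Å at the transition state, and C3-H6 measures 1.23 Å in the transition state. At the transition state N7-H7 measures 1.19 Å, and O2-H7 is 1.31 Å at the transition state. At the transition state the hydride lies nearer to carbon than to the metal but still bridges both, and the proton is on the move. At the transition state O2-C3 reads 1.32 Å. Ru6-N7 measures 2.08 Å at the saddle point. At the saddle point the angle Ru6-H6-C3 comes to 151°, and the angle N7-H7-O2 is 167° at the saddle.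

A: Is that the only saddle point on the way?

B: A stop on the way, at an ion pair in which only the hydride has moved, is not ruled out by this method, and it would mean a second saddle point.

A: Now the energies.

B: OrbMol v2 aims to copy ωB97M-V/def2-TZVPD; a small network taught at that level on like steps corrected its electronic energies. Take the values in order. Energies are gas-phase electronic energy, counted from the first minimum. The step climbs a barrier that comes to 17.8 kcal/mol. One arrangement and conformer of the partners was followed, and a lower one may exist.

A: And the final form?

B: Counted from the start, the final form is 8.5 kcal/mol higher, and it faces a return barrier of 9.3 kcal/mol. One caution stays with these values. Zero-point energy is missing from the electronic energies, while a hydrogen moves in this step.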